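Draw the two reactants side by side: `[CH2:6]=[CH:1]/[CH:4]=[CH:7]\[C:3](=[C:8]=O)COC` and `[CH2:6]=[CH:1]/[CH:4]=[CH:7]\[CH:3]=[C:8]=O`. Each is a ketene joined to a diene. The ketene carbon is C8, and the chain runs on from it through C3, C7, C4 and C1 to the methylene end, C6. Those two ends meet: C8-C6 is the new bond that closes the ring. In the same step, C3-C7 and C4-C1 rise to double bonds, while C7-C4, C1-C6 and C8-C3 drop to single bonds. The methoxymethyl member gives `COC[C:3]1=[CH:7][CH:4]=[CH:1][CH2:6][C:8]1=O` and the hydrogen member gives `O=[C:8]1[CH:3]=[CH:7][CH:4]=[CH:1][CH2:6]1`, each a six-membered ring ketone. The one change sits on C3: a methoxymethyl group in one member, a hydrogen in the other. That carbon is next to C8, and it takes on no new neighbour.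

From these structures one would expect the group on C3 to stay out of the new bond. The forecaster reasoned that an alkyl-type group would stabilise the ketene in the reactant, and it argued that this stabilisation would be lost on the way to the transition state. The forecaster pictured a weak contact between the ether oxygen and the ketene carbon in the reactant, and it expected that contact to be largely lost as well. The forecaster expected the hydrogen member to have the lower barrier, and it put a figure on the gap between the two.

What follows is electronic energy at ωB97M-V/def2-TZVP on geometries from B3LYP-D3(BJ)/def2-SVP in the gas phase wherever nothing else is named, with each barrier counted from the reactant at its lowest located minimum. The blind forecast that the hydrogen member would have the lower barrier does not hold: the barrier in electronic energy above the reactant at its lowest located minimum at ωB97M-V/def2-TZVP//B3LYP-D3(BJ)/def2-SVP in the gas phase for the hydrogen member, 13.8 kcal/mol, is higher than that for the methoxymethyl member, 11.2 kcal/mol. On the size of the gap, the blind forecast of 1.5 kcal/mol for the gap by which the hydrogen member would lie below the other, both barriers taken in electronic energy above the reactant at its lowest located minimum at ωB97M-V/def2-TZVP//B3LYP-D3(BJ)/def2-SVP in the gas phase, came out 4.1 kcal/mol too large. In the calculation, the barrier in electronic energy above the reactant at its lowest located minimum at ωB97M-V/def2-TZVP//B3LYP-D3(BJ)/def2-SVP in the gas phase of the methoxymethyl member lies 2.6 kcal/mol below that of the hydrogen member.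

Now the transition states of the two members. Bond orders are Wiberg bond orders in the IAO basis and charges are IAO charges, at B3LYP-D3(BJ)/def2-SVP. The bond to ask about is C8-C6, along with the two carbons it joins. The two members are about the same in the share of its change in bond order that C8-C6 has made, the charge on C8 and the charge on C6, all at the transition state. As for the place of the saddle point on the path, the transition state is early in both members.

The step ends at the ring ketone, and there the reaction energy in electronic energy between the separate, relaxed molecules of the two sides at ωB97M-V/def2-TZVP//B3LYP-D3(BJ)/def2-SVP in the gas phase for the hydrogen member, -26.1 kcal/mol, is higher than that for the methoxymethyl member, -30.4 kcal/mol. The barriers can also be read from the method that supplied the geometries: the barrier in electronic energy above the reactant at its lowest located minimum at B3LYP-D3(BJ)/def2-SVP in the gas phase for the methoxymethyl member, 9.2 kcal/mol, is lower than that for the hydrogen member, 11.3 kcal/mol.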